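In the reaction `C/[CH:2]=[CH:6]/[CH2:7][O:5]/[CH:4]=[CH:1]/C1CC1>>C[C@H:2]([CH:6]=[CH2:7])[C@@H:1](C1CC1)[CH:4]=[O:5]`, a cyclopropyl group stands on C1 and a methyl group on C2. Between these two carbons the reactant holds a chain of C4, O5, C7 and C6: C1 is double-bonded to C4, C4 is joined to the ether oxygen O5, O5 to the methylene carbon C7, C7 to C6, and C6 is double-bonded to C2. The reactant is thus an allyl vinyl ether, with one double bond on each side of O5, and both double bonds are drawn trans. C1, C2, C4 and C6 each carry one hydrogen and C7 carries two. No atom in the reactant or in the product bears a formal charge. The product holds the same atoms, connected differently: a chain of five carbons running C4, C1, C2, C6, C7, with O5 on C4 as an aldehyde oxygen. C1 now holds the cyclopropyl group, the aldehyde carbon C4 and a bond to C2; C2 holds the methyl group and the vinyl group made of C6 and C7. Both C1 and C2 are stereocentres in the product as drawn, and neither is one in the reactant. Laying the two drawings side by side names the bonds that change. C1-C2 forms, a new carbon-carbon bond, and O5-C7 breaks. C4-O5 rises to a double bond, which makes the aldehyde, and C7-C6 rises to a double bond, which makes the vinyl group. C1-C4 and C6-C2 each drop to a single bond. These six changes make up a Claisen rearrangement, all in the same step, with no atom gained or lost. At the saddle point C1, C4, O5, C7, C6 and C2 form a ring of six atoms in the shape of a boat. Each number in a solvent rests on single points at the gas-phase geometries, in electronic energy at B3LYP-D3(BJ)/def2-SVP, and is set against the gas phase; the barrier is counted from the minimum at the reactant end of the path; up to 0.5 kcal/mol counts as about the same. For the rearrangement through this boat the calculation gives a barrier of 28.6 kcal/mol in the gas phase. In the conductor-like model acetonitrile lowers the barrier by 1.8 kcal/mol and toluene lowers it by 0.9 kcal/mol. The cyclopropyl group stays attached at C1 through the step, and its ring stays closed as drawn. In SMD acetonitrile lowers the barrier by 0.8 kcal/mol and toluene lowers it by 0.1 kcal/mol: the second counts as about the same as in the gas phase. The two continuum models part most for acetonitrile: SMD gives a barrier 1.0 kcal/mol higher than the conductor-like model. By charge is meant the IAO charge. The labelled atoms are C1 and C4 of the vinyl part, the ether oxygen O5, and C7, C6 and C2 of the allyl part: at them C1-C2 forms, O5-C7 breaks, C4-O5 and C7-C6 rise to double bonds, and C1-C4 and C6-C2 drop to single bonds. At the transition state the labelled atoms bear 0.23 e more charge, signs aside, than at the reactant end of the path. Of every 100 steps computed alike whose labelled atoms bear over 0.10 e more charge, signs aside, at the transition state, acetonitrile in the conductor-like model lowers the barrier in 64, leaves it about the same in 20 and raises it in 16: this step is one of the 64 with the lower barrier; in SMD acetonitrile lowers this step's barrier.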